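`C[C:1](=[CH2:9])[C:8](c1cccc(Cl)c1)=[N+:3]=[N-:5]`

Reading the drawing: the diazo carbon C8 carries a phenyl ring with a chlorine meta to the point of attachment, and its other neighbour is C1, which carries a methyl group and is double-bonded to the methylene end C9: `C[C:1](=[CH2:9])[C:8](c1cccc(Cl)c1)=[N+:3]=[N-:5]>>C[C:1]1=[C:8](c2cccc(Cl)c2)[N:3]=[N:5][CH2:9]1`. As drawn, from left to right, this step is a 1,5-electrocyclisation of a vinyldiazo compound to a 3H-pyrazole.

The reactant is an open chain with a formal plus on N3 and a formal minus on the terminal N5. Its two ends are N5, whose one neighbour is N3, and C9, which has C1 and two hydrogens. The new bond is C9-N5: it forms between those two ends and closes the chain. C9-C1 and C8-N3 drop to single bonds, and C1-C8 rises to a double bond. The product is a five-membered ring holding two adjacent nitrogens, with no formal charges. In it C9 is a methylene between C1 and N5, and N5, once terminal, now bears C9.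

Barriers from the reactant at its lowest located minimum, in electronic energy, in the gas phase, on geometries optimised at B3LYP-D3(BJ)/def2-SVP. Between B3LYP/def2-SVP and B3LYP-D3(BJ)/def2-SVP this step's barrier moves by -0.3 kcal/mol: from 24.1 kcal/mol to 23.8 kcal/mol. The moves of 99 steps computed alike in its class have the median -0.3 kcal/mol; eight of ten of those steps lie between -0.7 kcal/mol and 0.0 kcal/mol: this step lies inside that span. The class's median move, -0.3 kcal/mol, is slight, and the allowance is what counts; for a next step of this class computed alike, add the class's median to its barrier at B3LYP/def2-SVP and allow 0.4 kcal/mol either way for the barrier at B3LYP-D3(BJ)/def2-SVP: eight of ten or more of the steps counted came within the allowance. Before anything is added, this step's two barriers stand 0.3 kcal/mol apart; adding the median gives 23.8 kcal/mol and leaves 0.0 kcal/mol: within the allowance. This step is itself among the 99 steps counted.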